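`C[CH:8]=[N+:7]=[N-:5].COC(OC)/[CH:3]=[CH:1]/C`

Five atoms, C8, N7, N5, C1 and C3, make up the ring of reacting atoms at the saddle point of the step `C[CH:8]=[N+:7]=[N-:5].COC(OC)/[CH:3]=[CH:1]/C>>COC(OC)[C@@H:3]1[C@@H:8](C)[N:7]=[N:5][C@H:1]1C`. In the diazo compound `C[CH:8]=[N+:7]=[N-:5]`, C8 carries a methyl group and is bonded to N7, with N5 at the end of the chain. In the alkene `C/[CH:1]=[CH:3]/C(OC)OC`, C3 and C1 are joined by a double bond; C3 bears the dimethoxymethyl group and C1 a methyl group. On the right of the arrow, C8-C3 is a new bond and so is N5-C1, while C8-N7 drops to a single bond and C3-C1 drops to a single bond. The step drawn here, read from left to right, is a 1,3-dipolar cycloaddition of a diazo compound to an alkene.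

The saddle point and the minima on both sides were optimised at B3LYP-D3(BJ)/def2-SVP in the gas phase, and every other level in this discussion is a single point on those geometries. How high is the barrier at the geometry's own level, and what does each other level give for this one saddle point? What reaction energy stands beside each barrier? How far does each single point lie from the geometry's own level?

The energies need a convention. Unless something else is named, an energy here is an electronic energy at B3LYP-D3(BJ)/def2-SVP in the gas phase and a barrier is counted from the separated molecules. For the geometry's own level the calculation arrives at a barrier that comes to 7.8 kcal/mol in electronic energy above the separated molecules at B3LYP-D3(BJ)/def2-SVP in the gas phase. With the dispersion term taken away from the energy, the step has a barrier that comes to 16.7 kcal/mol in electronic energy above the separated molecules at B3LYP/def2-SVP//B3LYP-D3(BJ)/def2-SVP in the gas phase. A change of basis set alone brings a barrier that comes to 11.4 kcal/mol in electronic energy above the separated molecules at B3LYP-D3(BJ)/def2-TZVP//B3LYP-D3(BJ)/def2-SVP in the gas phase. The single points with other functionals begin with a barrier that comes to 10.8 kcal/mol in electronic energy above the separated molecules at M06-2X/6-311+G(d,p)//B3LYP-D3(BJ)/def2-SVP in the gas phase. Next in the series stands a barrier that comes to 10.2 kcal/mol in electronic energy above the separated molecules at PBE0-D3(BJ)/def2-TZVP//B3LYP-D3(BJ)/def2-SVP in the gas phase. The series closes with a barrier that comes to 12.1 kcal/mol in electronic energy above the separated molecules at ωB97X-D/6-311+G(d,p)//B3LYP-D3(BJ)/def2-SVP in the gas phase.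

Now the two ends of the step, the separated reactants and the product. The geometry's own level yields a -39.6 kcal/mol reaction energy in electronic energy between the separate, relaxed molecules of the two sides at B3LYP-D3(BJ)/def2-SVP in the gas phase. With the dispersion term taken away, the step shows a -31.2 kcal/mol reaction energy in electronic energy between the separate, relaxed molecules of the two sides at B3LYP/def2-SVP//B3LYP-D3(BJ)/def2-SVP in the gas phase. The change of basis set alone brings a -34.2 kcal/mol reaction energy in electronic energy between the separate, relaxed molecules of the two sides at B3LYP-D3(BJ)/def2-TZVP//B3LYP-D3(BJ)/def2-SVP in the gas phase. Among the other functionals, the calculation arrives at a -44.4 kcal/mol reaction energy in electronic energy between the separate, relaxed molecules of the two sides at M06-2X/6-311+G(d,p)//B3LYP-D3(BJ)/def2-SVP in the gas phase. The next single point yields a -43.9 kcal/mol reaction energy in electronic energy between the separate, relaxed molecules of the two sides at PBE0-D3(BJ)/def2-TZVP//B3LYP-D3(BJ)/def2-SVP in the gas phase. The series closes with a -45.2 kcal/mol reaction energy in electronic energy between the separate, relaxed molecules of the two sides at ωB97X-D/6-311+G(d,p)//B3LYP-D3(BJ)/def2-SVP in the gas phase.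

What remains is the distance of each level from the barrier of the optimised geometries. The dispersion term has an entry of its own. At B3LYP-D3(BJ)/def2-SVP, in electronic energy, the D3(BJ) dispersion term lowers the barrier, counted from the separated molecules, by 8.9 kcal/mol. For the change of basis set, set against B3LYP-D3(BJ)/def2-SVP, B3LYP-D3(BJ)/def2-TZVP//B3LYP-D3(BJ)/def2-SVP raises the barrier, counted from the separated molecules, by 3.6 kcal/mol; both barriers are in electronic energy in the gas phase. Among the other functionals, set against B3LYP-D3(BJ)/def2-SVP, M06-2X/6-311+G(d,p)//B3LYP-D3(BJ)/def2-SVP raises the barrier, counted from the separated molecules, by 3.0 kcal/mol; both barriers are in electronic energy in the gas phase. Next in the series, set against B3LYP-D3(BJ)/def2-SVP, PBE0-D3(BJ)/def2-TZVP//B3LYP-D3(BJ)/def2-SVP raises the barrier, counted from the separated molecules, by 2.4 kcal/mol; both barriers are in electronic energy in the gas phase. Finally, set against B3LYP-D3(BJ)/def2-SVP, ωB97X-D/6-311+G(d,p)//B3LYP-D3(BJ)/def2-SVP raises the barrier, counted from the separated molecules, by 4.3 kcal/mol; both barriers are in electronic energy in the gas phase.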